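`O=[C:1]=[CH:6]Br.Fc1cc(F)cc([CH:5]=[O:2])c1`

Look at the drawings before you touch a number. The ketene `O=[C:1]=[CH:6]Br` carries bromine on C6, its end carbon, and its own oxygen on C1, its central carbon. The partner is an aldehyde, with C5 double-bonded to O2 and one group on C5. That group is the single change in this pair: a 3,5-difluorophenyl group in `[O:2]=[CH:5]c1cc(F)cc(F)c1`, a difluoromethyl group in `[O:2]=[CH:5]C(F)F`. Where does it sit relative to the reacting atoms? Directly on C5, an atom that gains a bond. C6-C5 forms and C1-O2 forms, while C6-C1 and C5-O2 each drop to a single bond. The drawn product `O=C1O[C@H](c2cc(F)cc(F)c2)[C@@H]1Br` has a four-membered ring.

What would you predict from that alone? The forecaster reasoned that the 3,5-difluorophenyl ring would lose its conjugation with the carbonyl as C5 pyramidalized. It reasoned that this loss would be a cost paid from the separated molecules. The forecaster thought that the difluoromethyl group would make C5 a very electrophilic centre. It expected that centre to help the closure of C6-C5, the slow-forming part of the ring. The forecaster expected the difluoromethyl member to have the lower barrier, and it guessed a size for the gap.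

The level is ωB97M-V/def2-TZVP//B3LYP-D3(BJ)/def2-SVP in the gas phase and the energies are given in electronic energy, unless something else is named; a barrier is counted from the separated molecules. On the direction of the effect, the blind forecast that the difluoromethyl member would have the lower barrier holds: the barrier in electronic energy above the separated molecules at ωB97M-V/def2-TZVP//B3LYP-D3(BJ)/def2-SVP in the gas phase for the difluoromethyl member, 18.5 kcal/mol, is lower than that for the 3,5-difluorophenyl member, 20.6 kcal/mol. The blind forecast of 2.5 kcal/mol for the gap by which the difluoromethyl member would lie below the other, both barriers taken in electronic energy above the separated molecules at ωB97M-V/def2-TZVP//B3LYP-D3(BJ)/def2-SVP in the gas phase, came out 0.4 kcal/mol too large, which counts as a hit. Taken from one member to the other, the barrier in electronic energy above the separated molecules at ωB97M-V/def2-TZVP//B3LYP-D3(BJ)/def2-SVP in the gas phase of the 3,5-difluorophenyl member lies 2.1 kcal/mol above that of the difluoromethyl member. For the same two transition states, the barrier in electronic energy above the separated molecules at B3LYP-D3(BJ)/def2-SVP in the gas phase for the difluoromethyl member, 14.5 kcal/mol, and that for the 3,5-difluorophenyl member, 14.7 kcal/mol, are about the same.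

Now open up each transition state. By bond order is meant the Wiberg bond order in the IAO basis, by charge the IAO charge, at B3LYP-D3(BJ)/def2-SVP. The changed group stands on C5. The bond to ask about then is C6-C5. How far has it come? The share of its change in bond order that C6-C5 has made at the transition state of the difluoromethyl member, 32%, is larger than that at the transition state of the 3,5-difluorophenyl member, 23%. And the other new bond, C1-O2? The share of its change in bond order that C1-O2 has made at the transition state of the 3,5-difluorophenyl member, 47%, is larger than that at the transition state of the difluoromethyl member, 28%. Inside the 3,5-difluorophenyl member, C1-O2 is further along than C6-C5 at the transition state of the 3,5-difluorophenyl member. The transition state is early in both members.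

Where does each step end? The reaction energy in electronic energy between the separate, relaxed molecules of the two sides at ωB97M-V/def2-TZVP//B3LYP-D3(BJ)/def2-SVP in the gas phase for the 3,5-difluorophenyl member, -33.4 kcal/mol, is higher than that for the difluoromethyl member, -38.8 kcal/mol.

Back at the transition state, turn to the atoms of the new carbon-carbon bond: the two members are about the same in the charge on C6 and the charge on C5, all at the transition state. On the aldehyde oxygen, the charge on O2 at the transition state of the difluoromethyl member, -0.42 e, is more negative than that at the transition state of the 3,5-difluorophenyl member, -0.38 e. Does the charge on O2 at the transition state go along with the barrier here?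

In this pair the lower barrier in electronic energy above the separated molecules at ωB97M-V/def2-TZVP//B3LYP-D3(BJ)/def2-SVP in the gas phase goes with the more negative charge on O2 at the transition state.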